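Start with the drawing: `CO[C:4]([C:6](C)=[CH2:8])=[CH2:2].FC[CH:7]=[O:1]>>CO[C:4]1=[C:6](C)[CH2:8][O:1][C@H:7](CF)[CH2:2]1`. A methoxy group sits on C4 and a methyl group on C6, and these two carbons stand next to the methylene ends C2 and C8. In the other molecule, C7 carries a hydrogen and a fluoromethyl group and is double-bonded to O1. The step drawn here, read from left to right, is a hetero-Diels-Alder reaction of a diene with a heterodienophile. What must change can be read directly. Two bonds form, C2-C7 and C8-O1. C4-C6 rises to a double bond, while C2-C4, C6-C8 and C7-O1 each drop to a single bond. At the saddle point the reacting atoms form a ring of six atoms, and its shape is endo.

The drawing leaves the energies open, and a careful reader has to ask where any such figure comes from. The saddle point and the minima on both sides were optimised at B3LYP-D3(BJ)/def2-SVP, and every other level here is a single point on those structures. Three things have to be known. How high is the barrier at the geometry's own level? What do the other levels give for this same saddle point? And by how much, and in which direction, does each differ from the geometry's own level?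

The level is B3LYP-D3(BJ)/def2-SVP in the gas phase, the energies are given in electronic energy and a barrier is counted from the separated molecules, unless something else is named. For the saddle point as optimised, the calculation finds a barrier of 10.7 kcal/mol in electronic energy above the separated molecules at B3LYP-D3(BJ)/def2-SVP in the gas phase. What does a second basis set give? A single point returns a barrier of 16.0 kcal/mol in electronic energy above the separated molecules at B3LYP-D3(BJ)/def2-TZVP//B3LYP-D3(BJ)/def2-SVP in the gas phase. A different functional with its own basis set is the next test, and here the saddle point carries a barrier of 16.7 kcal/mol in electronic energy above the separated molecules at ωB97X-D/6-311+G(d,p)//B3LYP-D3(BJ)/def2-SVP in the gas phase.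

Now the energy of the whole step, since a barrier describes one point of the path alone. Starting again from the geometry's own level, the step has a reaction energy that comes to -28.0 kcal/mol in electronic energy between the separate, relaxed molecules of the two sides at B3LYP-D3(BJ)/def2-SVP in the gas phase. The single point with the second basis set yields a reaction energy that comes to -20.5 kcal/mol in electronic energy between the separate, relaxed molecules of the two sides at B3LYP-D3(BJ)/def2-TZVP//B3LYP-D3(BJ)/def2-SVP in the gas phase. With the different functional, the calculation reports a reaction energy that comes to -26.9 kcal/mol in electronic energy between the separate, relaxed molecules of the two sides at ωB97X-D/6-311+G(d,p)//B3LYP-D3(BJ)/def2-SVP in the gas phase.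

That leaves the third question, taken for the barrier and in the same sequence of levels. What separates the second basis set from the geometry's own level? With B3LYP-D3(BJ)/def2-SVP as the reference, B3LYP-D3(BJ)/def2-TZVP//B3LYP-D3(BJ)/def2-SVP gives a barrier, counted from the separated molecules, that is 5.3 kcal/mol higher, in electronic energy in the gas phase. And what separates the different functional from that same reference? With B3LYP-D3(BJ)/def2-SVP as the reference, ωB97X-D/6-311+G(d,p)//B3LYP-D3(BJ)/def2-SVP gives a barrier, counted from the separated molecules, that is 6.0 kcal/mol higher, in electronic energy in the gas phase.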